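`CO[CH2:1][C@H:8](C=O)[O:2][C:9](SC)=[S:7]>>CO/[CH:1]=[CH:8]/C=O.CS[C:9](=[O:2])[SH:7]`

`CC[CH2:1][C@@H:8](C=O)[O:2][C:9](SC)=[S:7]>>CC/[CH:1]=[CH:8]/C=O.CS[C:9](=[O:2])[SH:7]`

The pair shown is made of two reactions of a single class: each time, from left to right as drawn, a Chugaev elimination.

The methoxy member and the ethyl member each have one molecule on the left-hand side and two on the right-hand side. Each left-hand molecule carries a formyl group on C8 and, on the same carbon, the oxygen O2, which joins C8 to C9; C9 bears a methylsulfanyl group and a double bond to S7. C1 is bonded to C8 and holds H1. On the right-hand side stand an unsaturated aldehyde that holds C1, C8 and the formyl group, and a separate molecule in which C9 carries O2, S7 and the methylsulfanyl group. The bond changes are the same in both members: H1-S7 forms, C1-C8 rises to a double bond and O2-C9 rises to a double bond. H1-C1 and C8-O2 break, and C9-S7 drops to a single bond. The one group that is changed is the substituent on C1: methoxy in the methoxy member, ethyl in the ethyl member. On the left-hand side it sits on C1, an atom whose bonds change, next to C8. On the right-hand side it stands on C1 at one end of the double bond of the aldehyde. The second right-hand molecule is identical in both members and holds no part of this group.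

The structures of reactants and products were optimised once, in the gas phase, and both media use them; for both members the reaction energy is taken between the separate, relaxed molecules of the two sides, right-hand side less left-hand side; the level B3LYP-D3(BJ)/def2-SVP and electronic energy are common to the four reaction energies; reaction energies are ranked with their signs, the more negative being the lower, and not ranked at 1.0 kcal/mol or less apart.

The methoxy member's reaction energy in the gas phase amounts to -0.4 kcal/mol, the ethyl member's to 8.2 kcal/mol: a difference of 8.6 kcal/mol, and the methoxy member lies lower.

In a conductor-like polarizable continuum model of acetonitrile the methoxy member shows a reaction energy of -3.7 kcal/mol, the ethyl member one of 5.5 kcal/mol, so that the methoxy member lies 9.2 kcal/mol lower.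

Subtracting the methoxy member's reaction energy from the ethyl member's gives the energy of a formal exchange: the ethyl member's reaction forwards, the methoxy member's backwards.

Between the gas phase and the conductor-like model of acetonitrile the shifts in reaction energy are -3.3 kcal/mol for the methoxy member, -2.7 kcal/mol for the ethyl member: the difference goes from +8.6 kcal/mol to +9.2 kcal/mol, a change of 0.6 kcal/mol.

In this class, where 124 pairs of 141 reactions are counted, a pair's difference changes by a median of 0.6 kcal/mol, against 1.2 kcal/mol for a reaction energy alone, both as sizes; in eight pairs out of ten the change is 1.2 kcal/mol or less; 96 pairs can be ranked in the gas phase, and in the conductor-like model of acetonitrile the ranking is unchanged in 84, reversed in none and lost, as too close, in 12; this pair is one of the pairs counted for the class.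

Given a further pair from this class, carry the difference in the gas phase over unchanged; eight times out of ten the difference in the conductor-like model of acetonitrile lies within 1.2 kcal/mol of that; the ranking is kept in 84 of 96 ranked pairs; single reaction energies are shifted at least twice as much, 1.2 kcal/mol against 0.6 kcal/mol in the median; agreement between the two settings is counted; the accuracy of the continuum model is a separate matter.

In this pair the difference changes by 0.6 kcal/mol, within the rule's 1.2 kcal/mol; and the methoxy member keeps the lower reaction energy from the gas phase to the conductor-like model of acetonitrile.

How often such an estimate holds was counted on some computed cases of the class; for further cases it may hold less often.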